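`[H]/N=C\C(O)(O)[C-:5]=[NH2+:1].[H][H]`

On seeing the structures, the forecaster reasoned that the formally charged carbon C5 should behave as a singlet carbene with an amino group attached. It pictured a filled orbital on C5 beside an empty one, and it thought that the empty one would already be partly occupied by the lone pair on N1. Dihydrogen was expected to approach sideways, giving electrons into the empty orbital while the carbon lone pair would push back into the antibonding orbital of Ha-Hb. The forecaster argued that the amino group should stabilise the carbene and weaken its ability to accept electrons, and it judged that this acceptance would be the harder part of the process. It thought that the neighbouring carbon with its two hydroxyl groups and the imine arm might withdraw some electron density and could thereby help a little. The barrier was expected to lie between those of carbenes with two alkyl groups and those with two nitrogen atoms. The forecaster assumed that Ha-Hb would have to be stretched considerably for the back-donation to take hold, with Ha already approaching C5. Bond making and bond breaking were both expected to be about midway, so the transition state should be central.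

As drawn, the step is simple to state. C5-Ha forms, C5-Hb forms and Ha-Hb breaks, all at one carbon, and the formal charges on C5 and N1 disappear. For naming, partner A is `[H]/N=C\C(O)(O)[C-:5]=[NH2+:1]`, which bears N1 and C5, and partner B is `[H][H]`, which bears Ha and Hb. At the saddle point the reacting atoms C5, Ha and Hb make up a ring of three atoms.

The geometry comes next. The optimised saddle point has C5-Ha at 1.27 Å at the transition state, against C5-Ha at 1.10 Å at the product end of the path. The blind forecast of 1.45 Å for C5-Ha at the transition state was 0.18 Å too long. The other new contact is of a different length: C5-Hb at the transition state, 1.85 Å, is longer than C5-Ha, 1.27 Å. Within dihydrogen, the calculation finds Ha-Hb at 0.97 Å at the transition state, starting from Ha-Hb at 0.76 Å at the reactant end of the path. On this distance, the blind forecast of 1.05 Å for Ha-Hb at the transition state was 0.08 Å too long, which counts as a hit.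

Lengths alone leave open how far each bond has changed, and bond orders address that question; the charges are IAO charges and the bond orders are of Wiberg's kind, in the IAO basis, at B3LYP-D3(BJ)/def2-SVP. By this count C5-Ha stands at 59% of its change in bond order at the transition state, and Ha-Hb stands at 60% of its change in bond order. For the remaining new bond, C5-Hb stands at 45% of its change in bond order. Over the set, the three forming and breaking bonds have made 55% of their change in bond order on average. As to where the saddle point lies along the path, the blind forecast that the transition state would be central holds: the saddle point is central.

The energy remains, and it needs a convention: barriers are counted from the complex of the two partners; unless something else is named they are given in electronic energy, in the gas phase, at M06-2X/def2-TZVP//B3LYP-D3(BJ)/def2-SVP. The products lie at a reaction energy in electronic energy between the minima at the two ends of the path at M06-2X/def2-TZVP//B3LYP-D3(BJ)/def2-SVP in the gas phase that comes to -65.3 kcal/mol. The climb to the saddle point depends on the functional: on the geometries optimised at B3LYP-D3(BJ)/def2-SVP, the saddle point's and those of the minima on both sides, the barrier in electronic energy above the complex of the two partners in the gas phase comes to 15.1 kcal/mol at B3LYP-D3(BJ)/def2-SVP, 20.7 kcal/mol at ωB97M-V/def2-TZVP and 21.6 kcal/mol at M06-2X/def2-TZVP. The blind forecast of 24.0 kcal/mol for the barrier in electronic energy above the complex of the two partners at M06-2X/def2-TZVP//B3LYP-D3(BJ)/def2-SVP in the gas phase was 2.4 kcal/mol too high.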